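Let us read the drawing before anything else. The reactant is `C[CH:8]([C:9]#[C:5][NH2:3])[CH3:4]`. C8 is a saturated carbon that carries one hydrogen, two methyl groups and the alkyne carbon C9. One of those methyl groups is C4. C9 is triply bonded to C5, and C5 carries the amino nitrogen N3. In the product, `C/[CH:8]=[C:9](\[C-:5]=[NH2+:3])[CH3:4]`, the methyl carbon C4 sits on C9, C5 is drawn with a negative formal charge, and N3 is drawn with a positive one.

Which bonds have to change? C4-C9 forms and C8-C4 breaks. Around them, C8-C9 rises to a double bond, C9-C5 drops to a single bond, and N3-C5 rises to a double bond. C4, C8 and C9 are the reacting atoms, so at the saddle point we draw a ring of three atoms, with the methyl carbon bound to both neighbours.

What would one say from the structures alone? The forecaster reasoned that the methyl group must sit in a three-centre bridge between the two carbons. It reasoned that alkyl groups bridge poorly compared with hydrogen, so the barrier should be very large. The forecaster judged the product to be costly next to the reactant, and it thought that the nitrogen lone pair makes the divalent carbon tolerable. The forecaster therefore expected a product-like saddle point. There the new bond should be fairly short, the old bond should be stretched beyond it, and the forming bond should be slightly further advanced in bond-order change.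

Now the picture at the saddle point. For the two legs of the triangle the calculation gives this comparison: C4-C9 at the transition state, 1.83 Å, is shorter than C8-C4, 2.01 Å. On the forming bond, the blind forecast of 1.88 Å for C4-C9 at the transition state was 0.05 Å too long, which counts as a hit. On the breaking bond, the forecast of 1.93 Å for C8-C4 was 0.08 Å too short, which counts as a hit.

How far has each bond come? A word on the measure we use: the bond orders are of Wiberg's kind, in the IAO basis and the charges are IAO charges, at B3LYP-D3(BJ)/def2-SVP on the data set's geometries. The calculation gives a bond order of 0.52 for C4-C9 at the transition state and a bond order of 0.47 for C8-C4. As shares of the whole change, C4-C9 has made 51% of its change in bond order, and C8-C4 has made 53% of its change in bond order. On the two changing bonds: the blind forecast that C4-C9 would be further along than C8-C4 at the transition state does not hold: at the transition state, C8-C4 and C4-C9 are about equally far along. The calculation also gives a synchronicity of 0.97 at the transition state, and the transition state is central.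

What of the frame around the triangle? There the calculation gives a bond order of 1.30 for C8-C9 at the transition state, a bond order of 1.81 for C9-C5 and a bond order of 1.38 for N3-C5. Where does the charge sit in the triangle? We find C4 with a charge of -0.35 e, C9 with a charge of -0.15 e and C8 with a charge of -0.02 e.

Only now do we ask how high it all stands. Our convention: energies are given in electronic energy at B3LYP-D3/TZVP in the gas phase, unless something else is named, and a barrier is counted from the reactant as the data set optimised it on its own. Bond orders and charges are ours, at B3LYP-D3(BJ)/def2-SVP on the geometries of the RGD1 data set; the energies are that set's own, at B3LYP-D3/TZVP; the set assigned the saddle point to this reaction with a trained classifier, and it reports no path followed from it at a DFT level. For the climb the calculation gives a barrier of 71.8 kcal/mol in electronic energy at B3LYP-D3/TZVP in the gas phase (above the reactant as the data set optimised it on its own). On that height, the blind forecast of 52.0 kcal/mol for the barrier in electronic energy at B3LYP-D3/TZVP in the gas phase (above the reactant as the data set optimised it on its own) was 19.8 kcal/mol too low. How do the two sides compare? The calculation gives a reaction energy of 11.4 kcal/mol in electronic energy at B3LYP-D3/TZVP in the gas phase (between the molecules of the two sides, each as the data set optimised it on its own). For the way back it gives a reverse barrier of 60.4 kcal/mol in electronic energy at B3LYP-D3/TZVP in the gas phase (above the product as the data set optimised it on its own).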